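In the diene `Cl/[CH:8]=[CH:3]/[CH:2]=[CH2:1]` a chlorine atom sits on the terminal carbon C8, while the other terminus, C1, is an unsubstituted methylene end. In the second partner, `O=C(C(F)(F)F)[CH:6]=[CH2:7]`, the vinyl carbon C6 carries a carbonyl group that bears a trifluoromethyl group, and C7 is again a methylene end. Two bonds form, C1-C7 and C8-C6, so a six-membered carbocycle closes. C1-C2, C3-C8 and C7-C6 each drop to a single bond, and C2-C3 rises to a double bond. The product `O=C([C@@H]1CCC=C[C@@H]1Cl)C(F)(F)F` has the chlorine and the acyl group on neighbouring ring carbons. The transition state considered is the endo one, with the ketone's carbonyl group s-cis to the C7-C6 double bond and the reacting atoms in a ring of six.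

The forecaster reasoned that the trifluoromethyl ketone pulls electron density from the vinyl carbons and that the chlorine is a weak donor. It expected a barrier below that of unactivated partners, and it thought that twisting both partners and giving up the conjugation of the chlorodiene would still cost energy. The forecaster argued that trading two pi bonds for two sigma bonds should release much energy, and it expected this release to be reduced by the lost conjugation between ketone and vinyl group and by the adjacent chlorine and acyl substituents.

A convention comes before any energy: barriers are counted from the separated molecules; unless something else is named they are given in electronic energy, in the gas phase, at ωB97M-V/def2-TZVP//B3LYP-D3(BJ)/def2-SVP. The saddle point lies at a 12.7 kcal/mol barrier in electronic energy above the separated molecules at ωB97M-V/def2-TZVP//B3LYP-D3(BJ)/def2-SVP in the gas phase. On the height of the climb, the blind forecast of 17.0 kcal/mol for the barrier in electronic energy above the separated molecules at ωB97M-V/def2-TZVP//B3LYP-D3(BJ)/def2-SVP in the gas phase came out 4.3 kcal/mol too high. Ring closure comes with a -46.5 kcal/mol reaction energy in electronic energy between the separate, relaxed molecules of the two sides at ωB97M-V/def2-TZVP//B3LYP-D3(BJ)/def2-SVP in the gas phase. The blind forecast of -38.0 kcal/mol for the reaction energy in electronic energy between the separate, relaxed molecules of the two sides at ωB97M-V/def2-TZVP//B3LYP-D3(BJ)/def2-SVP in the gas phase came out 8.5 kcal/mol too high.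

The same saddle point can also be referred to another starting point. Taking the two associated partners as zero, the calculation finds a 14.1 kcal/mol barrier in electronic energy above the complex of the two partners at ωB97M-V/def2-TZVP//B3LYP-D3(BJ)/def2-SVP in the gas phase. With the geometry's own method, counted from the complex of the two partners the barrier in electronic energy at B3LYP-D3(BJ)/def2-SVP in the gas phase is 4.2 kcal/mol higher than counted from the separated molecules. Keep basis-set superposition in mind: with a double-zeta basis, partners that sit close use each other's basis functions, so the complex and the saddle point both come out a few kcal/mol too low relative to the separated molecules.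

Next the method is varied while the structures stay fixed: on the geometries optimised at B3LYP-D3(BJ)/def2-SVP, the saddle point's and those of the minima on both sides, the barrier in electronic energy above the separated molecules in the gas phase comes to 4.6 kcal/mol at B3LYP-D3(BJ)/def2-SVP, 9.2 kcal/mol at M06-2X/6-311+G(d,p), 6.7 kcal/mol at PBE0-D3(BJ)/def2-TZVP, 11.7 kcal/mol at ωB97X-D/6-311+G(d,p) and 12.7 kcal/mol at ωB97M-V/def2-TZVP. Against the geometry's own method, going from B3LYP-D3(BJ)/def2-SVP to PBE0-D3(BJ)/def2-TZVP//B3LYP-D3(BJ)/def2-SVP, in electronic energy in the gas phase, raises the barrier, counted from the separated molecules, by 2.0 kcal/mol. For the next functional, going from B3LYP-D3(BJ)/def2-SVP to M06-2X/6-311+G(d,p)//B3LYP-D3(BJ)/def2-SVP, in electronic energy in the gas phase, raises the barrier, counted from the separated molecules, by 4.6 kcal/mol. Going from B3LYP-D3(BJ)/def2-SVP to ωB97X-D/6-311+G(d,p)//B3LYP-D3(BJ)/def2-SVP, in electronic energy in the gas phase, raises the barrier, counted from the separated molecules, by 7.1 kcal/mol.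

The medium remains. For the arene solvent, going from the gas phase to a conductor-like polarizable continuum model of toluene at B3LYP-D3(BJ)/def2-SVP, in electronic energy, moves the barrier, counted from the separated molecules, by 0.4 kcal/mol, which counts as about the same, and going from the gas phase to the SMD (solvation model based on density) continuum model of toluene at B3LYP-D3(BJ)/def2-SVP, in electronic energy, moves the barrier, counted from the separated molecules, by 0.5 kcal/mol, which counts as about the same. For the nitrile solvent, going from the gas phase to a conductor-like polarizable continuum model of acetonitrile at B3LYP-D3(BJ)/def2-SVP, in electronic energy, moves the barrier, counted from the separated molecules, by 1.0 kcal/mol, which counts as about the same. With the other continuum treatment, going from the gas phase to the SMD (solvation model based on density) continuum model of acetonitrile at B3LYP-D3(BJ)/def2-SVP, in electronic energy, lowers the barrier, counted from the separated molecules, by 1.5 kcal/mol.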